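Start with the groups on the reacting atoms. In `C[C:2](Cl)=[C:7]=O`, C2 carries a methyl group and a chlorine and is double-bonded to C7, the central ketene carbon, which holds its own oxygen. In `COC(C)=[C:8]=[O:3]`, C8 is the central ketene carbon: it is double-bonded to O3 on one side and, on the other, to a carbon that bears a methoxy group and a methyl group. The right-hand side is one molecule, `CO/C(C)=[C:8]1\[C@:2](C)(Cl)[C:7](=O)[O:3]1`. The step drawn here, read from left to right, is a [2+2] cycloaddition of two ketenes to a 4-alkylidene beta-lactone (the diketene type).

The product has a four-membered ring. Its members are C2, C7, O3 and C8. Two new bonds close it. C2-C8 forms between the two molecules as a carbon-carbon bond, and C7-O3 forms between them as a carbon-oxygen bond. No bond breaks as drawn. C2-C7 drops to a single bond, and C8-O3 drops to a single bond. C2 now holds four different partners, namely methyl, chlorine, C7 and C8, and the drawing fixes its configuration. C7 is now the lactone carbonyl carbon, with its own oxygen still double-bonded. O3 now bridges C7 and C8 as the ring oxygen. C8 keeps its double bond to the carbon with the methoxy and methyl groups, now outside the ring.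

A reaction energy is the difference between the separate, relaxed molecules of the two sides; the energies are electronic, in the gas phase; only the level of the energy changes: the geometries are those of B3LYP-D3(BJ)/def2-SVP. This step's reaction energy is -45.7 kcal/mol at B3LYP-D3(BJ)/def2-SVP and -38.2 kcal/mol at B3LYP-D3(BJ)/def2-TZVP; the shift is +7.5 kcal/mol. Over 134 counted steps of this class, shifts run from +5.9 kcal/mol to +7.2 kcal/mol in eight cases of ten, with a median of +6.4 kcal/mol; this step is not among those counted; it lies over that span. For a further step of this class, the class's rule gives its reaction energy at B3LYP-D3(BJ)/def2-TZVP as the one at B3LYP-D3(BJ)/def2-SVP plus 6.4 kcal/mol, usually to within 0.8 kcal/mol, as far as that span reaches from the median; such a margin covers the move from one level to the other and says nothing of the error left at the second. Worked on this step, -45.7 kcal/mol plus 6.4 kcal/mol makes -39.3 kcal/mol; the value computed at B3LYP-D3(BJ)/def2-TZVP is -38.2 kcal/mol, a gap of 1.1 kcal/mol, outside the margin.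

How often such an estimate holds was counted on some computed cases of the class; for further cases it may hold less often.

For steps of this kind the more reliable ωB97M-V/def2-TZVP puts the reaction energy about 7 kcal/mol lower than B3LYP-D3(BJ)/def2-TZVP does, which would make it about -45 kcal/mol for this step.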